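`FC(F)[C:7]#[CH:5].C1CO[BH:4]O1`

The alkyne carbon C7 carries a difluoromethyl group, and its neighbour C5 is the terminal carbon, with one hydrogen of its own. In the other molecule, boron atom B4 holds the hydrogen H4 and belongs to a five-membered ring, in which two oxygen atoms flank it and two methylene carbons link those oxygens. The reaction as drawn is `FC(F)[C:7]#[CH:5].C1CO[BH:4]O1>>FC(F)[C:7](=[CH2:5])[B:4]1OCCO1`. As drawn, from left to right, this step is a hydroboration of an alkyne by a free monomeric borane, boron and hydrogen adding to one side over four centres. Reading the two sides against each other, C7-B4 forms, C5-H4 forms, B4-H4 breaks, and C7-C5 drops to a double bond. Boron ends on the carbon that bears the difluoromethyl group, and H4 ends on the terminal carbon, which then has two hydrogens.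

The saddle point and the minima on both sides were optimised at B3LYP-D3(BJ)/def2-SVP, and each further level named here is a single point on those geometries. How high is the barrier of this step, what is its reaction energy, and how far do these numbers differ from level to level? The level is B3LYP-D3(BJ)/def2-SVP in the gas phase, the energies are given in electronic energy and a barrier is counted from the separated molecules, unless something else is named. The starting values are a 31.3 kcal/mol barrier above the separated molecules, in electronic energy at B3LYP-D3(BJ)/def2-SVP in the gas phase and, for the step as a whole, a reaction energy of -59.0 kcal/mol between the separate, relaxed molecules of the two sides, in electronic energy at B3LYP-D3(BJ)/def2-SVP in the gas phase.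

What does B3LYP-D3(BJ)/def2-TZVP give for the same structures? On those geometries it yields a 38.0 kcal/mol barrier above the separated molecules, in electronic energy at B3LYP-D3(BJ)/def2-TZVP//B3LYP-D3(BJ)/def2-SVP in the gas phase. Its counterpart for the whole step is a reaction energy of -53.8 kcal/mol between the separate, relaxed molecules of the two sides, in electronic energy at B3LYP-D3(BJ)/def2-TZVP//B3LYP-D3(BJ)/def2-SVP in the gas phase. As a shift, from B3LYP-D3(BJ)/def2-SVP to B3LYP-D3(BJ)/def2-TZVP//B3LYP-D3(BJ)/def2-SVP the barrier, counted from the separated molecules, rises by 6.7 kcal/mol; both barriers are in electronic energy in the gas phase.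

Another functional comes next, taken with each basis set in turn. On the same geometries, the first of these basis sets yields a 30.2 kcal/mol barrier above the separated molecules, in electronic energy at ωB97X-D/def2-SVP//B3LYP-D3(BJ)/def2-SVP in the gas phase. Beside it stands a reaction energy of -60.7 kcal/mol between the separate, relaxed molecules of the two sides, in electronic energy at ωB97X-D/def2-SVP//B3LYP-D3(BJ)/def2-SVP in the gas phase. Here, from B3LYP-D3(BJ)/def2-SVP to ωB97X-D/def2-SVP//B3LYP-D3(BJ)/def2-SVP the barrier, counted from the separated molecules, falls by 1.1 kcal/mol; both barriers are in electronic energy in the gas phase. The second basis set, in ωB97X-D/def2-TZVP, brings a 35.9 kcal/mol barrier above the separated molecules, in electronic energy at ωB97X-D/def2-TZVP//B3LYP-D3(BJ)/def2-SVP in the gas phase. The whole step then comes to a reaction energy of -55.7 kcal/mol between the separate, relaxed molecules of the two sides, in electronic energy at ωB97X-D/def2-TZVP//B3LYP-D3(BJ)/def2-SVP in the gas phase. In this case, from B3LYP-D3(BJ)/def2-SVP to ωB97X-D/def2-TZVP//B3LYP-D3(BJ)/def2-SVP the barrier, counted from the separated molecules, rises by 4.6 kcal/mol; both barriers are in electronic energy in the gas phase.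

One level remains, ωB97M-V/def2-TZVP. What does it give? The calculation arrives at a 35.2 kcal/mol barrier above the separated molecules, in electronic energy at ωB97M-V/def2-TZVP//B3LYP-D3(BJ)/def2-SVP in the gas phase. For the whole step it has a reaction energy of -55.4 kcal/mol between the separate, relaxed molecules of the two sides, in electronic energy at ωB97M-V/def2-TZVP//B3LYP-D3(BJ)/def2-SVP in the gas phase. Set against the starting values, from B3LYP-D3(BJ)/def2-SVP to ωB97M-V/def2-TZVP//B3LYP-D3(BJ)/def2-SVP the barrier, counted from the separated molecules, rises by 3.9 kcal/mol; both barriers are in electronic energy in the gas phase.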